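The nitrone `C1C[N+:9]([O-:6])=[CH:5]C1` is a five-membered ring. N9 bears the oxygen O6 and a double bond to C5, with a formal positive charge on N9 and a formal negative one on O6. C5 has one hydrogen and a ring methylene beside it. The alkyne `c1ccc(C[C:1]#[CH:3])nc1` has two different ends. C3 carries a hydrogen. C1 carries a methylene group, and that methylene leads to a pyridine ring, joined through the carbon next to the ring nitrogen.

Which atoms can meet? C5 and O6 are the nitrone's two ends, and C1 and C3 are the two carbons on offer. On the substituted carbon at carbon path, C5-C1 forms and O6-C3 forms: `C1C[N+:9]([O-:6])=[CH:5]C1.c1ccc(C[C:1]#[CH:3])nc1>>c1ccc(C[C:1]2=[CH:3][O:6][N:9]3CCC[C@H:5]32)nc1`, giving `[CH:3]1=[C:1](Cc2ccccn2)[C@@H:5]2CCC[N:9]2[O:6]1`. On the substituted carbon at oxygen path, C5-C3 forms and O6-C1 forms: `C1C[N+:9]([O-:6])=[CH:5]C1.c1ccc(C[C:1]#[CH:3])nc1>>c1ccc(C[C:1]2=[CH:3][C@@H:5]3CCC[N:9]3[O:6]2)nc1`, giving `[CH:3]1=[C:1](Cc2ccccn2)[O:6][N:9]2CCC[C@@H:5]12`. Each product holds a new five-membered ring of N9, O6, C1, C3 and C5, fused to the old ring along C5-N9, which drops to a single bond, while C1-C3 drops from a triple to a double bond.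

Which pairing should come out with the lower barrier? The forecaster reasoned that the triple bond would be weakly polarised by its alkyl tether. It thought that the nitrone would attack through C5. The forecaster expected that the unoccupied orbital of the triple bond would be concentrated on C3, so that pairing C5 with C3 would give the strongest overlap. The forecaster argued that the arm on C1 would be forced past the ring at C5, while the bare C3 would slide in easily. It judged that placing the substituted carbon next to the small oxygen would cost little. The forecaster expected that the substituted carbon at oxygen path would have the lower barrier.

Energies are given in electronic energy at ωB97M-V/def2-TZVP//B3LYP-D3(BJ)/def2-SVP in the gas phase and a barrier is counted from the separated molecules, unless something else is named. The blind forecast that the substituted carbon at oxygen path would have the lower barrier does not hold: the barrier in electronic energy above the separated molecules at ωB97M-V/def2-TZVP//B3LYP-D3(BJ)/def2-SVP in the gas phase on the substituted carbon at oxygen path, 12.0 kcal/mol, and that on the substituted carbon at carbon path, 12.7 kcal/mol, are about the same.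

How do the two barriers stand as a pair? The barrier in electronic energy above the separated molecules at ωB97M-V/def2-TZVP//B3LYP-D3(BJ)/def2-SVP in the gas phase of the substituted carbon at carbon path and that of the substituted carbon at oxygen path lie 0.7 kcal/mol apart, which counts as about the same. As for a verdict between the two, the substituted carbon at oxygen path and the substituted carbon at carbon path lie too close to name a winner.

What do the two saddle points look like? Each has its reacting atoms in a ring of five atoms. By bond order is meant the Wiberg bond order in the IAO basis, at B3LYP-D3(BJ)/def2-SVP. Start with the path that joins C5 to C1: C5-C1 stands at 34% of its change in bond order at the transition state of the substituted carbon at carbon path, and O6-C3 stands at 33% of its change in bond order. Put in one line, at the transition state of the substituted carbon at carbon path, C5-C1 and O6-C3 are about equally far along. Now the path that joins C5 to C3: C5-C3 stands at 36% of its change in bond order at the transition state of the substituted carbon at oxygen path, and O6-C1 stands at 27% of its change in bond order.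

Set side by side, the two saddle points can be asked how far the bond making has come. The mean share of their change in bond order that the two forming bonds have made at the transition state of the substituted carbon at oxygen path, 32%, and that at the transition state of the substituted carbon at carbon path, 33%, are about the same. On the position along the path, the transition state is early in both paths.

How even is the making of the two bonds on each path? Here the calculation separates the pair: the synchronicity at the transition state of the substituted carbon at carbon path, 0.98, is larger than that at the transition state of the substituted carbon at oxygen path, 0.86.

Where do the paths end? The two products have their own energies: the reaction energy in electronic energy between the separate, relaxed molecules of the two sides at ωB97M-V/def2-TZVP//B3LYP-D3(BJ)/def2-SVP in the gas phase on the substituted carbon at oxygen path, -51.3 kcal/mol, is lower than that on the substituted carbon at carbon path, -49.3 kcal/mol.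

One pair of barriers remains: the barrier in electronic energy above the separated molecules at B3LYP-D3(BJ)/def2-SVP in the gas phase on the substituted carbon at oxygen path, 6.5 kcal/mol, and that on the substituted carbon at carbon path, 7.2 kcal/mol, are about the same.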